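How high is the barrier for turning this amide over, and what does the way up look like? Start with the drawing: `c1cc(-c2c3ncccn3n[c:3]2[NH:1][C:4](=[O:2])[CH:6]2CCCCC2)ccc1`. What happens here is a turn about the carbon-nitrogen bond in an N-aryl amide. Reading outward from the moving part, C4 is the carbonyl carbon: it holds O2 and, through C4-C6, a cyclohexane ring. N1 holds H1 and C3, and C3 is a carbon of a fused aromatic ring system with nitrogens in both rings. On one flank of C3 sits a ring nitrogen, and on the other the ring carbon bearing a phenyl group. Both geometries and energies are those of OrbMol v2, a neural network potential. The drawing gives the connections and leaves the shape open, which leaves me some questions. Which side of the carbonyl does H1 face at each end? Does the fused ring system stay put while the motion runs? What becomes of C4-N1 at the top, and does N1 keep its shape there? Do C4-O2 and C4-C6 take part? And what does the whole turn cost, going up and coming back?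

Now the answers, point by point. In the starting form H1 stands on the side of O2, and in the final form C3 does. The torsion angle O2-C4-N1-H1 runs from about 5° through 71° at the top of the barrier to about -170°. The group joined through N1-C3 turns as well. The torsion O2-C4-N1-C3 reads -58° at the top of the barrier, against about -170° in the starting form and about -5° in the final form. At the top of the barrier H1 and C3 straddle the carbonyl plane and lean toward O2. Just one of the two paths over the top was followed. Next come the distances and angles. At the top of the barrier C4-N1 stands at 1.46 Å; it is 1.39 Å in the starting form and 1.37 Å in the final form. The total of the bond angles around N1 is 360° in the starting form, about 340° at the top of the barrier and 359° in the final form. At the top of the barrier C4-O2 is 1.20 Å; it is 1.21 Å in the starting form and 1.21 Å in the final form. The cyclohexane ring hangs from C6, and I check its link to the carbonyl as well. C4-C6 is 1.51 Å in the starting form, 1.51 Å at the top of the barrier and 1.52 Å in the final form. OrbMol v2 imitates ωB97M-V with def2-TZVPD. That covers the shape, and the energies come next. The zero is the first minimum, with gas-phase electronic energy, unless noted. The turn costs a 12.3 kcal/mol barrier in electronic energy. The barrier rests on a single initial conformer. The ledger also holds a return barrier of 11.2 kcal/mol in electronic energy. The step ends 1.1 kcal/mol above its start in electronic energy. In free energy at 298 K, end minus start is 0.9 kcal/mol. My last entry is 12.0 kcal/mol as the free energy of activation at 298 K and one atmosphere (low modes after Grimme).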